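Note the groups on the reacting atoms in `COC(=O)[c:1]1nc[cH:5][n:7][n:3]1.c1cncc([C:6]#[CH:4])c1>>COC(=O)[c:1]1nc[cH:5][cH:4][c:6]1-c1cccnc1.[N:7]#[N:3]`: C1 of the triazine carries a methyl ester group, C6 of the alkyne carries a pyridine ring, and C5 and C4 each carry one hydrogen. The step drawn here, read from left to right, is a Diels-Alder reaction of a triazine or pyridazine with an alkyne in which dinitrogen leaves in the same kinetic step. From the saddle point the path followed at this level leads down to the aromatic ring and dinitrogen and passes the bicyclic adduct's geometry without stopping at a minimum.

The left-hand molecule is a triazine with six ring atoms, three of them nitrogen. Its partner is a terminal alkyne, attached to the pyridine ring at the carbon meta to the pyridine nitrogen. In the triazine, C1 and C5 stand opposite each other. One side of the ring links them through the adjacent nitrogens N3 and N7; the other links them through the third nitrogen, bonded to C1, and a ring carbon with its hydrogen, bonded to C5. Both ring neighbours of C1 are nitrogen, while C5 has one nitrogen and one carbon.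

Two bonds form: C1-C6 and C5-C4, which join the alkyne's two carbons across the triazine. Two bonds break: C1-N3 and N7-C5, so N3 and N7 leave as dinitrogen, with a triple bond between them. C6-C4, the triple bond of the alkyne, becomes a bond of the new ring. That ring is a pyridine whose nitrogen is the third triazine nitrogen. The ester group on C1 and the pyridine ring on C6 stand on neighbouring carbons of it.

All barriers rest on electronic energies from B3LYP-D3(BJ)/def2-SVP; every structure stays as optimised in the gas phase; a solvent model changes the energy alone; barriers are heights above the separated molecules. This step's barrier is 14.7 kcal/mol in a conductor-like polarizable continuum model of acetonitrile and 15.3 kcal/mol in the SMD (solvation model based on density) continuum model of acetonitrile: a change of +0.6 kcal/mol. In the class as counted, 208 steps, a median shift of +0.9 kcal/mol is found, and a span of +0.4 kcal/mol to +1.4 kcal/mol for eight of ten; this step is one of the counted; it lies within that span. With a further step of the class in view, the estimate of the barrier in the SMD model of acetonitrile is the value in the conductor-like model of acetonitrile plus 0.9 kcal/mol, in most cases within 0.5 kcal/mol, the farthest that the span runs from its median; such a margin leaves each model's own error aside; more than half of the median shift is margin here (0.5 kcal/mol of 0.9 kcal/mol): the direction carries to a further step, the size much less so. For the step at hand, 14.7 kcal/mol plus 0.9 kcal/mol gives 15.6 kcal/mol, beside 15.3 kcal/mol computed in the SMD model of acetonitrile, a distance of 0.3 kcal/mol, inside the margin; with nothing added the gap would be 0.6 kcal/mol.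

How often such an estimate holds was counted on some computed cases of the class; for further cases it may hold less often.

On the same geometries the more reliable ωB97M-V/def2-TZVP puts this step's gas-phase barrier 7.5 kcal/mol higher than B3LYP-D3(BJ)/def2-SVP does.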